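In `CC(=O)[N-:1]/[N+:9](C)=[N:8]/C.C1CC1[CH:7]=[CH2:5]>>CC(=O)[N:1]1[N:9](C)[N:8](C)[C@@H:7](C2CC2)[CH2:5]1`, an acetyl group sits on N1, methyl groups sit on N9 and N8, and a cyclopropyl group sits on C7. The step drawn here, read from left to right, is a 1,3-dipolar cycloaddition of an azimine to an alkene. The azimine `C/[N:8]=[N+:9](\C)[N-:1]C(C)=O` is an open chain of three nitrogens with N9 in the middle. N1, bonded to the carbonyl carbon of the acetyl group, bears the formal negative charge, and N9 bears the formal positive charge. N8 is joined to N9 by a double bond and bears no formal charge. In the alkene `[CH2:5]=[CH:7]C1CC1`, the double bond joins C7, which bears one hydrogen, to C5, a methylene end. Two bonds form: N8-C7 and N1-C5. N8-N9 drops to a single bond, and C7-C5 drops to a single bond. The product `CC(=O)[N:1]1[CH2:5][C@H:7](C2CC2)[N:8](C)[N:9]1C` is a saturated five-membered ring of three nitrogens and two carbons, and none of its atoms bears a formal charge. In this ring, C7 is a stereocentre, drawn as one configuration, and C5 is a methylene carbon bonded to N1. A solvent model enters by single points alone, on the geometries optimised in the gas phase; a barrier is counted from the separated molecules; all barriers rest on electronic energies from B3LYP-D3(BJ)/def2-SVP. This step's numbers are for its endo transition state. For this step a barrier of 7.7 kcal/mol in the gas phase stands beside one of 9.7 kcal/mol in a conductor-like polarizable continuum model of toluene: a change of +2.0 kcal/mol. Among the steps counted for the class, 203 in all, the same change of medium shifts the barrier by +2.3 kcal/mol in the median, and by +1.0 kcal/mol to +3.5 kcal/mol in eight of ten; this step is one of the counted; it lies within that span. Should a further step of the class come up, to get the barrier in the conductor-like model of toluene, add 2.3 kcal/mol to the one in the gas phase; the margin that goes with the estimate is 1.3 kcal/mol, the farthest that the span runs from its median; the margin takes up the spread of the shift: how near a continuum model comes to a real solvent is another matter; with 1.3 kcal/mol of margin on 2.3 kcal/mol, eight cases of ten share the sign of the shift, while its size runs from +1.0 kcal/mol to +3.5 kcal/mol. On the present step 7.7 kcal/mol plus 2.3 kcal/mol comes out at 10.0 kcal/mol, and the calculation in the conductor-like model of toluene has 9.7 kcal/mol, so that 0.3 kcal/mol lies between the two, inside the margin; the barrier in the gas phase, left as it is, lies 2.0 kcal/mol from the value computed in the conductor-like model of toluene. On the same geometries the more reliable ωB97M-V/def2-TZVP gives this step a gas-phase barrier of 15.3 kcal/mol.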